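What could the forecaster see? Two drawn molecules, the drawn product, the list of bonds that change. No energy, no length, no charge. I start from the same place.

The reaction is `CC[C:8](C(=O)OC)=[N+:2]=[N-:6].FC(F)(F)[C:5]#[CH:3]>>CC[C@:8]1(C(=O)OC)[N:2]=[N:6][C:5](C(F)(F)F)=[CH:3]1`. To name the players, partner A is `CC[C:8](=[N+:2]=[N-:6])C(=O)OC`, which bears N2, N6 and C8, and partner B is `[CH:3]#[C:5]C(F)(F)F`, which bears C3 and C5. In partner A, C8 carries an ethyl group and a methyl ester group, and it is joined to N2, which is joined to the terminal N6. In partner B, C5 carries the trifluoromethyl group and C3 carries only a hydrogen. C8-C3 forms. N6-C5 forms. The product is a ring of five atoms with the ethyl and ester groups still on C8.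

Now the forecaster's line of thought. The forecaster reasoned that the ester takes electron density from the carbon end of the diazo unit, and mistook the terminal nitrogen for the nucleophilic end, which in a diazo compound is the carbon. It reasoned, probably wrongly, that the trifluoromethyl group makes C5 the electrophilic carbon of the alkyne, a role that usually falls to the far carbon, C3. From these premises the forecaster concluded that N6 and C5 are matched in polarity, so their contact should be the shorter one at the saddle point. The bond from the substituted C8 to C3 was expected to be the longer one. On the barrier, the forecaster argued that both molecules are poor in electrons and that the alkyne has to bend, so the climb should be neither very low nor very high. The forecaster thought that a strong release of energy on ring closure would pull the saddle point toward the reactant side.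

I go to the geometry. The reacting atoms form a ring of five atoms at the saddle point, with the ester carbonyl group s-trans to the C8-N2 double bond. The optimised structure has a C8-C3 distance of 2.20 Å at the transition state. For this carbon-carbon contact, the forecast of 2.40 Å for C8-C3 was 0.20 Å too long. Next I look at the other contact, and the calculation finds an N6-C5 distance of 2.29 Å. The forecast of 2.20 Å for N6-C5 was 0.09 Å too short, which counts as a hit. But the guess that N6-C5 would be the shorter contact does not hold.

Is this a true saddle point with both contacts in motion? The frequency analysis shows a single imaginary frequency of 419i cm-1. Within that mode, of the stretching of the two forming bonds in the imaginary mode, C8-C3 makes up 56%, and of the stretching of the two forming bonds in the imaginary mode, N6-C5 makes up 44%.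

Now the energies. A convention comes in here: what follows is electronic energy at ωB97M-V/def2-TZVP on geometries from B3LYP-D3(BJ)/def2-SVP in the gas phase wherever nothing else is named, with each barrier counted from the separated molecules. I take the geometry level as a side look, which has a 9.4 kcal/mol barrier in electronic energy above the separated molecules at B3LYP-D3(BJ)/def2-SVP in the gas phase. What is that made of? At that level, the 17.2 kcal/mol of electronic energy to distort partner A, the 9.4 kcal/mol of electronic energy to distort partner B and the electronic interaction energy of -17.2 kcal/mol between them add up to the barrier of 9.4 kcal/mol in electronic energy above the separated molecules at B3LYP-D3(BJ)/def2-SVP in the gas phase. The end of the path comes out as a -52.8 kcal/mol reaction energy in electronic energy between the separate, relaxed molecules of the two sides at ωB97M-V/def2-TZVP//B3LYP-D3(BJ)/def2-SVP in the gas phase. Then the number that was asked for. The calculation gives a 12.5 kcal/mol barrier in electronic energy above the separated molecules at ωB97M-V/def2-TZVP//B3LYP-D3(BJ)/def2-SVP in the gas phase. As to the height of the climb, the blind forecast of 15.0 kcal/mol for the barrier in electronic energy above the separated molecules at ωB97M-V/def2-TZVP//B3LYP-D3(BJ)/def2-SVP in the gas phase was 2.5 kcal/mol too high.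

One question is left. How far along is the bonding at the saddle point? A word on definitions: bond orders are Wiberg bond orders in the IAO basis and charges are IAO charges, at B3LYP-D3(BJ)/def2-SVP. By that count, C8-C3 has covered 31% of the way to its product bond order at the transition state, and N6-C5 has covered 23% of the way to its product bond order. Across both, the two forming bonds have made 27% of their change in bond order on average. On where the saddle point lies along the path, the blind forecast that the transition state would be early holds: the saddle point is early.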